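Start with `Cl[C:2]#[N+:1][O-:9]` and ask what sits on its reacting atoms. A chlorine sits on C2, and C2 is triply bonded to N1. N1 carries a formal positive charge and is bonded to O9, which carries a formal negative charge. You have a straight chain of three atoms, then, with a carbon at one end and an oxygen at the other.

Now take `COC[CH:3]=[CH2:7]`. C3 and C7 are joined by a double bond. C7 is a bare methylene end, while C3 bears one hydrogen and the methoxymethyl group, whose ether oxygen stands one carbon away from C3.

What comes out? The product is `COC[C@H:3]1[O:9][N:1]=[C:2](Cl)[CH2:7]1`. Walk around its ring and you count C3, O9, N1, C2 and C7, five atoms, closing back onto C3. Does anything leave? No: every heavy atom of both reactants is still there, the chlorine stays on C2, and the methoxymethyl group stays on C3.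

Which end goes to which? O9 ends up on C3, the carbon with the side chain, and C2 ends up on C7, the methylene end. So C2-C7 is a new bond, and O9-C3 is a new bond. C2-N1, triple in the reactant, is a double bond in the product, and C7-C3 drops to a single bond. O9-N1 is drawn as a single bond on both sides, and the formal charges on N1 and O9 are gone from the product as drawn. C3 now carries four different groups, which makes it the one stereocentre of the product.

Both new bonds belong to the same step. At the saddle point the reacting atoms C2, N1, O9, C3 and C7 form a ring of five atoms. How high does that saddle point lie?

Energies are electronic, at B3LYP-D3(BJ)/def2-SVP; the barrier is counted from the complex of the two partners; each number in a solvent rests on single points at the gas-phase geometries and is set against the gas phase; 0.5 kcal/mol or less counts as about the same.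

For this step the calculation finds a barrier of 10.4 kcal/mol in the gas phase.

The conductor-like model raises the barrier by 0.1 kcal/mol in acetonitrile and leaves it unchanged to the tenth of a kcal/mol in toluene: both count as about the same as in the gas phase.

SMD lowers the barrier by 0.3 kcal/mol in acetonitrile and lowers it by 0.2 kcal/mol in toluene: both count as about the same as in the gas phase.

The conductor-like model and SMD lie within 0.5 kcal/mol of each other in the barrier, for each solvent.

By charge is meant the IAO charge.

The labelled atoms are C2, N1 and O9 of the three-atom chain and C3 and C7 of the alkene, and at them C2-C7 and O9-C3 form, C2-N1 goes from a triple to a double bond, and C7-C3 drops to a single bond.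

The labelled atoms bear 0.21 e less charge, whatever its sign, at the transition state than at the reactant end of the path.

Take 100 steps computed alike whose labelled atoms bear over 0.10 e less charge, signs aside, at the transition state: acetonitrile in the conductor-like model lowers the barrier in 31 of them, leaves it about the same in 36 and raises it in 33; this step is among the 36 with about the same barrier; in SMD acetonitrile leaves this step's barrier about the same.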